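In `CC(C)(C)[C:5](=O)[O:3]/[CH:6]=[CH:1]\[C:9](C)=[O:2]` the carbonyl carbon C5 bears a tert-butyl group, and in `CC(=O)c1ccc([C:5](=O)[O:3]/[CH:6]=[CH:1]\[C:9](C)=[O:2])cc1` the same carbon bears a 4-acetylphenyl group; the rest of the two molecules is identical. In both, C5 belongs to an ester group and is bound to O3. O3 is bound to C6, C6 is double-bonded to C1, and C1 carries C9, a ketone carbon with a methyl group and the carbonyl oxygen O2. The reaction as drawn for the tert-butyl member is `CC(C)(C)[C:5](=O)[O:3]/[CH:6]=[CH:1]\[C:9](C)=[O:2]>>CC(C)(C)[C:5](=O)[O:2]/[C:9](C)=[CH:1]\[CH:6]=[O:3]`, and the 4-acetylphenyl member is drawn as `CC(=O)c1ccc([C:5](=O)[O:3]/[CH:6]=[CH:1]\[C:9](C)=[O:2])cc1>>CC(=O)c1ccc([C:5](=O)[O:2]/[C:9](C)=[CH:1]\[CH:6]=[O:3])cc1`. O2-C5 forms and O3-C5 breaks. Along the chain, C6-O3 rises to a double bond, O2-C9 drops to a single bond, C9-C1 rises to a double bond and C1-C6 drops to a single bond, leaving an aldehyde at C6. The varied group stands directly on C5, the one atom that takes the new bond and gives up the old one.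

How high is the barrier with each group on C5? What do the two bonds at C5 look like at the saddle point in each case? And where does the step end?

What follows is electronic energy at ωB97M-V/def2-TZVP on geometries from B3LYP-D3(BJ)/def2-SVP in the gas phase wherever nothing else is named, with each barrier counted from the reactant at its lowest located minimum. From the 4-acetylphenyl member to the tert-butyl member the barrier in electronic energy above the reactant at its lowest located minimum at ωB97M-V/def2-TZVP//B3LYP-D3(BJ)/def2-SVP in the gas phase goes down by 3.3 kcal/mol, from 20.0 kcal/mol to 16.7 kcal/mol.

At the saddle point, the bond that C5 holds from the start comes up for inspection: how long is O3-C5 in each member? In the calculation, O3-C5 at the transition state of the 4-acetylphenyl member, 1.74 Å, is shorter than that bond at the transition state of the tert-butyl member, 1.79 Å. And the incoming bond, O2-C5? Here O2-C5 at the transition state of the 4-acetylphenyl member, 1.75 Å, is shorter than that bond at the transition state of the tert-butyl member, 1.80 Å. Each molecule also allows its two distances to be set against each other. For the aryl case, O2-C5 at the transition state of the 4-acetylphenyl member, 1.75 Å, and O3-C5, 1.74 Å, are about the same. For the other case, O2-C5 at the transition state of the tert-butyl member, 1.80 Å, and O3-C5, 1.79 Å, are about the same.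

The lengths leave open how far each bond has changed in electronic terms. Bond orders are Wiberg bond orders in the IAO basis, at B3LYP-D3(BJ)/def2-SVP. On that measure, the two members are about the same in the share of its change in bond order that O2-C5 has made and the share of its change in bond order that O3-C5 has made, all at the transition state. As for the place of the saddle point on the path, the transition state is central in both members.

Now the end of the step. The reaction energy in electronic energy between the separate, relaxed molecules of the two sides at ωB97M-V/def2-TZVP//B3LYP-D3(BJ)/def2-SVP in the gas phase for the tert-butyl member, 2.8 kcal/mol, is lower than that for the 4-acetylphenyl member, 5.4 kcal/mol.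

The last look goes to the barriers of the two members once more, and the barrier in electronic energy above the reactant at its lowest located minimum at B3LYP-D3(BJ)/def2-SVP in the gas phase for the 4-acetylphenyl member, 18.9 kcal/mol, is higher than that for the tert-butyl member, 13.9 kcal/mol.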